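How high is the barrier when this aryl amide turns about its carbon-nitrogen bond? The case is this molecule: `c1c(-c2c[c:1]([cH:7]cc2)[C:2](=[O:5])[N:4]2[CH2:6]CCC[C@H:3]2CCC)cccc1-n1c(c(cn1)C(=O)O)[C@@H]1[C@@H](c2cn(nn2)C)C1`.

No bond forms or breaks: this is a rotation around the bond from carbon to nitrogen of a tertiary amide. C2 is the carbonyl carbon: it holds O5, N4 and C1, the last a member of a benzene ring whose neighbouring carbon C7 stands beside the amide. N4 belongs to a piperidine ring, and its ring neighbours differ: C3 is a stereocentre bearing a propyl chain, while C6 is a methylene. From the position meta to C1 extends a long arm of another benzene ring, a pyrazole with its carboxylic acid, a cyclopropane and a methyl triazole; this arm lies remote from the turning bond. A neural network potential named OrbMol v2 yielded both geometries and energies.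

The drawing leaves several matters open. Which ring carbon lies on the side of O5 at each end? Does N4 stay flat as the bond turns, or does it fold? Does the benzene ring hold its place about C2-C1 during the turn? And how far does C2-N4 stretch at the top?

The three points answer in turn. The side of O5 is held by C3 at the outset and by C6 at the finish. The torsion O5-C2-N4-C6 runs from about 170° through 61° at the top to about 0°. At the top the torsion angle O5-C2-N4-C3 comes to -70°; it is about -5° at the outset and about -145° at the finish. At the top C3 and C6 straddle the carbonyl plane and lean toward O5. At the outset C2-N4 is 1.35 Å, at the top 1.43 Å, at the finish 1.37 Å. The angle sum at N4 goes from 360° at the outset to about 340° at the top and to 352° at the finish. Just one of the two paths over the top was computed. A turn about C2-C1 comes with the motion. The twist about C2-C1 (zero when flat) is about 60° at the outset, about 0° at the top and about 40° at the finish. C2-C1 passes from 1.50 Å at the outset to 1.49 Å at the top and to 1.50 Å at the finish.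

Numbers mean gas-phase electronic energy, measured from the starting form, save where noted. The step crosses a 16.0 kcal/mol barrier in electronic energy. The path was followed from one initial conformer. The step ends 2.6 kcal/mol above its start in electronic energy, with 13.4 kcal/mol in electronic energy for the reverse step. OrbMol v2 imitates ωB97M-V in def2-TZVPD. Thermal terms give a free energy barrier of 16.2 kcal/mol at 298 K and one atmosphere (Grimme's treatment of low modes). In free energy at 298 K the end lies at 2.4 kcal/mol against the start.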